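Which bonds between which labelled atoms have to be made and broken in `CC[N+:7](=[CH2:8])[O-:6].C[C:3](C)=[N:2]C(F)(F)F>>CC[N:7]1[CH2:8][C:3](C)(C)[N:2](C(F)(F)F)[O:6]1`, and where does the barrier of this step stand among the steps of its class? As drawn, from left to right, this step is a 1,3-dipolar cycloaddition of a nitrone to an imine. This way round is one of two ways in which these two partners could add; calculation alone does not settle which way such partners take in an experiment. Two bonds have to be made, C8-C3 and O6-N2, and no bond breaks. C8-N7 drops to a single bond, and C3-N2 drops to a single bond. The nitrone `CC[N+:7](=[CH2:8])[O-:6]` has its methylene carbon C8 doubly bonded to N7, which bears the ethyl group and the formal positive charge; N7 is singly bonded to O6, which bears the formal negative charge. The imine `C[C:3](C)=[N:2]C(F)(F)F` has C3 doubly bonded to N2; C3 bears two methyl groups and N2 bears the trifluoromethyl group. The product `CC[N:7]1[CH2:8][C:3](C)(C)[N:2](C(F)(F)F)[O:6]1` has a new five-membered ring, in which O6 is bonded to both N7 and N2, and C8 is bonded to C3. The formal charges are gone, C3 now has four single bonds, and N2 now bears C3, O6 and the trifluoromethyl group through single bonds. Barriers from the separated molecules, in electronic energy, in the gas phase, on geometries optimised at B3LYP-D3(BJ)/def2-SVP. The barrier of this step: 24.2 kcal/mol at M06-2X/def2-TZVP; 22.6 kcal/mol at ωB97M-V/def2-TZVP; the move, -1.6 kcal/mol. The moves of 65 steps computed alike in its class have the median -0.7 kcal/mol; eight of ten are found in the span from -1.1 kcal/mol to -0.3 kcal/mol: this step lies under the lower end of that span. With the median of the class added, the barrier at M06-2X/def2-TZVP met the one at ωB97M-V/def2-TZVP within 0.4 kcal/mol in eight of ten or more of the counted steps; the same sum and allowance serve for a next step computed alike. The bare distance between this step's two barriers is 1.6 kcal/mol; with the median added the sum reads 23.5 kcal/mol and misses by 0.9 kcal/mol: outside the allowance. The 65 steps counted do not include this step.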